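`N#C/[CH:11]=[CH:8]/[CH:5]=[CH:1]\[CH:3]=[CH:4]/[CH:9]=[CH2:2]`

C2-C11 is the one bond that has to be made, and no bond has to be broken, in `N#C/[CH:11]=[CH:8]/[CH:5]=[CH:1]\[CH:3]=[CH:4]/[CH:9]=[CH2:2]>>N#C[C@@H:11]1[CH2:2]\[CH:9]=[CH:4]/[CH:3]=[CH:1]\[CH:5]=[CH:8]/1`. The new bond joins the two ends of the chain: C2 is a methylene end, and C11 bears the cyano group. The product is a ring of eight carbons. On the way, C2-C9, C4-C3, C1-C5 and C8-C11 each drop to a single bond, and C9-C4, C3-C1 and C5-C8 each rise to a double bond. As drawn, from left to right, this step is an 8 pi electrocyclic ring closure of an octatetraene. The barrier is counted from the lowest conformer of the tetraene; the reactant end of the computed path is a coiled form of the chain that lies above that conformer, so the small height over that end is not the barrier of the reaction.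

How close are C2 and C11 at the transition state, and how far has the new bond come there? Do the two ends of the chain look alike at that point? What charge do the two terminal carbons carry as they meet?

In the optimised saddle point the calculation finds C2-C11 measuring 2.29 Å at the transition state, to be set against C2-C11 measuring 1.54 Å at the product end of the path. By bond order is meant the Wiberg bond order in the IAO basis, by charge the IAO charge, at B3LYP-D3(BJ)/def2-SVP. C2-C11 has covered 28% of the way to its product bond order at the transition state, and the transition state is early. At the methylene end of the chain stand C2-C9 with a bond order of 1.51 at the transition state and C9-C4 with a bond order of 1.37. At the cyano end stand C8-C11 with a bond order of 1.41 and C5-C8 with a bond order of 1.40.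

Now the charges on the two terminal carbons. The methylene end shows C2 with a charge of -0.25 e at the reactant end of the path and C2 with a charge of -0.23 e at the transition state. The end bearing the cyano group shows C11 with a charge of -0.17 e at the reactant end of the path and C11 with a charge of -0.16 e at the transition state.

How high is the pass, and where does the step end? Unless something else is named, an energy here is an electronic energy at ωB97M-V/def2-TZVP on geometries from B3LYP-D3(BJ)/def2-SVP in the gas phase and a barrier is counted from the reactant at its lowest located minimum. The calculation gives a 16.6 kcal/mol barrier above the reactant at its lowest located minimum, in electronic energy at ωB97M-V/def2-TZVP//B3LYP-D3(BJ)/def2-SVP in the gas phase. The step closes with a -11.6 kcal/mol reaction energy between the reactant and the product, each at its lowest located minimum, in electronic energy at ωB97M-V/def2-TZVP//B3LYP-D3(BJ)/def2-SVP in the gas phase.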